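`C[NH:1]C.C=[N:8][NH2:7]`

Draw the two molecules and look at what sits on each nitrogen. N1 carries two methyl groups and the hydrogen H1. N8 carries a methylene carbon through a double bond, and next to it stands the amino nitrogen N7, joined to N8 by a single bond. The reaction as drawn is `C[NH:1]C.C=[N:8][NH2:7]>>C=[N:8][N:1](C)C.[NH3:7]`. Read from left to right, the nitrogen with the two methyl groups ends up on N8 and ammonia leaves. N1-N8 forms and H1-N7 forms, while N1-H1 breaks and N7-N8 breaks. The reacting atoms form a ring of four atoms at the transition state.

A bench chemist looking at this drawing has plain questions: how high is the barrier, where along the way does the transition state sit, and in what sequence do the four bonds move?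

The forecaster reasoned that substitution at a nitrogen like N8 would be costly. N1 should run into strong lone-pair repulsion with N8 and N7 on its way in. A proton passing between two neutral nitrogens should get no help from polarity. The forecaster concluded that little would lower the barrier. The forecaster thought that N7-N8 would have to stretch before N7 could accept H1. It expected N7-N8 to change ahead of H1-N7, with H1-N7 finishing on the way down from the transition state. The transition state should sit midway, with all four bonds partly made or broken. The forecaster pictured one continuous stage with no intermediate.

The questions now go to the calculation. Energies are given in electronic energy at B3LYP-D3(BJ)/def2-SVP in the gas phase, unless something else is named, and a barrier is counted from the complex of the two partners, and the bond orders are of Wiberg's kind, in the IAO basis. With N1 and N8 in view, 26% into the stretch of the path in which the bonds change, the electronic energy at B3LYP-D3(BJ)/def2-SVP in the gas phase stands at 56.6 kcal/mol above the complex of the two partners; H1-N7 is 1.81 Å long (bond order 0.08), N1-N8 is 1.99 Å long (0.25), N1-H1 is 1.02 Å long (0.82), N7-N8 is 1.74 Å long (0.90).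

Where does the transition state lie? The transition state comes at 53% of the stretch of the path in which the bonds change. And how high is it? The calculation arrives at a barrier in electronic energy above the complex of the two partners at ωB97M-V/def2-TZVP//B3LYP-D3(BJ)/def2-SVP in the gas phase that comes to 84.3 kcal/mol. Its companion figure is a barrier in electronic energy above the complex of the two partners at B3LYP-D3(BJ)/def2-SVP in the gas phase that comes to 77.7 kcal/mol. The blind forecast of 43.0 kcal/mol for the barrier in electronic energy above the complex of the two partners at B3LYP-D3(BJ)/def2-SVP in the gas phase lies 34.7 kcal/mol under the calculated value. As for where that places the transition state, the blind forecast that the transition state would be central does not hold: judged by how far the bond changes have come at the transition state, 39% on average (under 40% early, over 60% late), the transition state is early; the per cent of the stretch says where it lies on the way, which is another measure.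

Do the bonds change together or one after the other? Along the path N1-H1 and H1-N7 change together, and along the path N1-H1 lags behind N1-N8. On N7-N8 and H1-N7, the blind forecast that N7-N8 would change before H1-N7 along the path stays open: the calculation does not settle it. The forecast that the path would run in one stage holds: the path has a single stage.

The atoms to keep an eye on from here are H1 and N7. Turning to these two, 76% into the stretch of the path in which the bonds change, the electronic energy at B3LYP-D3(BJ)/def2-SVP in the gas phase stands at 44.5 kcal/mol above the complex of the two partners; H1-N7 is 1.02 Å long (bond order 0.79), N1-N8 is 1.57 Å long (0.94), N1-H1 is 1.60 Å long (0.13), N7-N8 is 2.15 Å long (0.14). At 76% of that stretch the path is not yet at its end: the energy there lies 50.2 kcal/mol above the minimum at the product end of the path. The calculation ends on a -5.7 kcal/mol reaction energy in electronic energy between the minima at the two ends of the path at B3LYP-D3(BJ)/def2-SVP in the gas phase.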